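The groups next to the metal come first in this step: `CC(=O)O[C@H]1/C(C)=C\[C@@]2(C)C(=CC(=O)C[C@@H]2C)CC[C:4]1=[O:3].[MnH:7]<-1<-2(<-[C-]#[O+])(<-[P:1](CC[NH:8]2CC[P:5]1(C)C)(C)C)<-[C-]#[O+]>>CC(=O)O[C@H]1/C(C)=C\[C@@]2(C)C(=CC(=O)C[C@@H]2C)CC[C@@H:4]1[O-:3].[Mn+:7]<-1<-2(<-[C-]#[O+])(<-[P:5](CC[NH:8]2CC[P:1]1(C)C)(C)C)<-[C-]#[O+]`. In the starting complex Mn7 carries two carbon monoxide ligands and an amine pincer with two dimethylphosphino arms. The pincer attaches through P1, N8 and P5, and ethylene bridges link N8 to each phosphorus. H7 sits directly on Mn7 as the remaining ligand, and N8 carries H8. Behind both geometries and energies stands a neural network potential named OrbMol v2. The partner is a ketone: its carbonyl group C4-O3 belongs to a carbocyclic ring fused to a cyclohexenone ring, and the carbon beside C4 carries an acetoxy group. The same ring also holds an alkene with a methyl group. As drawn, C4-H7 forms while Mn7-H7 breaks. The drawing shows a hydride transfer from manganese to a carbonyl carbon, which gives an ion pair. The drawing leaves several matters open. Do the partners stand apart in the reactant form? The two molecules form a single complex at the start. Which spin state applies along the path? The complex was treated as a singlet at all three points. What can be said of the bonds at the outer points? No bond lengths are given for the start and the end, as too few were checked. How far has H7 travelled at the transition state? C4-H7 is 1.67 Å in the transition structure, and Mn7-H7 is 1.72 Å in the transition structure. Which path does it take between metal and carbon? The angle Mn7-H7-C4 measures 144° in the transition structure. What happens to the carbonyl group and the pincer there? At the saddle point O3-C4 comes to 1.24 Å. Mn7-N8 is 2.15 Å at the saddle, and at the transition state Mn7-P1 comes to 2.23 Å. At the transition state Mn7-P5 is 2.29 Å. Does the amine hydrogen reach the oxygen? At the saddle point O3···H8 stands at 1.95 Å, and N8-H8 reads 1.03 Å in the transition structure. Does H8 follow O3 in the product form? H8 stays on N8, and at the end it holds O3 in an ion pair, and its own move was not followed. Does H7 part from the metal entirely in the product form? Though it is not drawn, at the end H7 is still held by Mn7 as well. OrbMol v2 imitates ωB97M-V/def2-TZVPD; a small network trained at that level on like steps corrected the electronic energies. Zero-point energy is left out of the electronic energies, and a hydrogen moves in this step. Gas-phase electronic energy is meant, measured from the starting form. From there the path crosses a 6.3 kcal/mol barrier. The start is one located arrangement of the partners, in one conformer, which need not be the lowest. The end minus the start comes to 0.7 kcal/mol, and the two count as level.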